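In `COC(=O)CC[C@@H:1]([CH2:3]C)[O:5][C:2](SC)=[S:8]>>COC(=O)CC/[CH:1]=[CH:3]\C.CS[C:2](=[O:5])[SH:8]`, C1 carries O5, one hydrogen, C3 and a chain that ends in the ester group. C3 is a methylene carbon with a methyl group on it, and H3 is one of its two hydrogens. O5 leads on to C2, which bears a methylthio group and the doubly bonded sulfur S8. On the right of the arrow, the chain and the methyl group stand on the same side of the new double bond. The step drawn here, read from left to right, is a Chugaev elimination.

Read as drawn, H3-S8 forms, H3-C3 breaks and C1-O5 breaks. C3-C1 rises to a double bond, O5-C2 rises to a double bond, and C2-S8 drops to a single bond. At the transition state the reacting atoms form a ring of six atoms.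

The forecaster pictured S8 plucking H3 from C3 in one concerted motion with the loss of C1-O5. It reasoned that the chain and the methyl group would approach an eclipsed arrangement on the way to this alkene. That arrangement was thought to add a penalty to the barrier of a plain cyclic hydrogen transfer of this type. The forecaster reasoned that the new pi bond and the sulfur-hydrogen bond would pay back the lost carbon-hydrogen and carbon-oxygen bonds. It expected the exchange of a weak carbon-sulfur double bond for a strong carbon-oxygen double bond to help above all. The forecaster thought that cutting one molecule into two should still cost electronic energy with no entropy counted. The forecaster concluded that a small endothermicity should remain.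

The meaning of the barrier depends on where the count starts and on the level used. For the numbers that follow, unless something else is named, an energy here is an electronic energy at ωB97M-V/def2-TZVP on geometries from B3LYP-D3(BJ)/def2-SVP in the gas phase and a barrier is counted from the reactant at its lowest located minimum. In the calculation the saddle point stands at a 41.1 kcal/mol barrier above the reactant at its lowest located minimum, in electronic energy at ωB97M-V/def2-TZVP//B3LYP-D3(BJ)/def2-SVP in the gas phase. The blind forecast of 35.0 kcal/mol for the barrier in electronic energy above the reactant at its lowest located minimum at ωB97M-V/def2-TZVP//B3LYP-D3(BJ)/def2-SVP in the gas phase was 6.1 kcal/mol too low.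

The minimum at the reactant end of the path is a starting point of its own. From it the same saddle point stands at a 35.0 kcal/mol barrier above the minimum at the reactant end of the path, in electronic energy at ωB97M-V/def2-TZVP//B3LYP-D3(BJ)/def2-SVP in the gas phase.

Now the level, with the structures left as they are. On the geometries optimised at B3LYP-D3(BJ)/def2-SVP, the saddle point's and those of the minima on both sides, the barrier in electronic energy above the reactant at its lowest located minimum in the gas phase comes to 36.3 kcal/mol at B3LYP-D3(BJ)/def2-SVP, 44.5 kcal/mol at M06-2X/6-31G(d), 38.6 kcal/mol at PBE0-D3(BJ)/def2-SVP, 36.7 kcal/mol at PBE0-D3(BJ)/def2-TZVP and 41.1 kcal/mol at ωB97M-V/def2-TZVP. Taking the shifts one at a time, going from B3LYP-D3(BJ)/def2-SVP to M06-2X/6-31G(d)//B3LYP-D3(BJ)/def2-SVP, in electronic energy in the gas phase, raises the barrier, counted from the reactant at its lowest located minimum, by 8.2 kcal/mol. Going from B3LYP-D3(BJ)/def2-SVP to PBE0-D3(BJ)/def2-SVP//B3LYP-D3(BJ)/def2-SVP, in electronic energy in the gas phase, raises the barrier, counted from the reactant at its lowest located minimum, by 2.3 kcal/mol. In the last of these comparisons, going from B3LYP-D3(BJ)/def2-SVP to PBE0-D3(BJ)/def2-TZVP//B3LYP-D3(BJ)/def2-SVP, in electronic energy in the gas phase, moves the barrier, counted from the reactant at its lowest located minimum, by 0.4 kcal/mol: the two values count as about the same.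

The step closes with a reaction energy of 7.5 kcal/mol between the minima at the two ends of the path, in electronic energy at B3LYP-D3(BJ)/def2-SVP in the gas phase. The same minima carry a reaction energy of 8.1 kcal/mol between the minima at the two ends of the path, in electronic energy at ωB97M-V/def2-TZVP//B3LYP-D3(BJ)/def2-SVP in the gas phase. The calculation also reports a reaction energy of 15.6 kcal/mol between the separate, relaxed molecules of the two sides, in electronic energy at ωB97M-V/def2-TZVP//B3LYP-D3(BJ)/def2-SVP in the gas phase. The blind forecast of 4.0 kcal/mol for the reaction energy in electronic energy between the separate, relaxed molecules of the two sides at ωB97M-V/def2-TZVP//B3LYP-D3(BJ)/def2-SVP in the gas phase was 11.6 kcal/mol too low.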